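`C[C:9](C)=[C:3]=O.COC[C:7]#[CH:4]`

Two methyl groups sit on C9 of the ketene `C[C:9](C)=[C:3]=O`, and its neighbour C3 carries the oxygen through a double bond, with a second double bond joining C3 to C9. A methoxymethyl group sits on C7 of the alkyne `COC[C:7]#[CH:4]`, a chain of a methyl group, an ether oxygen and a methylene end; C4, the other alkyne carbon, is terminal and bears one hydrogen. The whole step is drawn as `C[C:9](C)=[C:3]=O.COC[C:7]#[CH:4]>>COC[C:7]1=[CH:4][C:3](=O)[C:9]1(C)C`. As drawn, from left to right, this step is a [2+2] cycloaddition of a ketene with an alkyne to a cyclobutenone. The product `COC[C:7]1=[CH:4][C:3](=O)[C:9]1(C)C` is one molecule with a four-membered ring of the carbon atoms C3, C4, C7 and C9. Two bonds are new, each between an atom of the ketene and an atom of the alkyne: C9-C7 forms, and C3-C4 forms. The carbon with the two methyl groups lies next to the carbon with the methoxymethyl group, and the carbonyl carbon C3 lies next to the carbon with the hydrogen. Two multiple bonds of the reactant side change. C9-C3 drops to a single bond. The triple bond between the two alkyne carbons becomes a double bond in the ring. All energies are electronic energies in the gas phase; by reaction energy is meant the difference between the separate, relaxed molecules of the two sides; one set of geometries, optimised at B3LYP-D3(BJ)/def2-SVP, serves both levels. From M06-2X/def2-TZVP to ωB97M-V/def2-TZVP this step's reaction energy goes from -41.5 kcal/mol to -45.4 kcal/mol: the reaction energy shifts by -3.9 kcal/mol. In this class, with 76 steps counted, the shift has a median of -3.7 kcal/mol, eight of ten from -4.7 kcal/mol to -2.7 kcal/mol; this step is among those counted and lies inside that span. As to a further step of the class, the reaction energy at ωB97M-V/def2-TZVP is estimated as the one at M06-2X/def2-TZVP less 3.7 kcal/mol, allowing 1.0 kcal/mol, as far as that span reaches from the median; the margin is on the shift between the two levels alone, not on how accurate either level is. This step by the rule: -41.5 kcal/mol less 3.7 kcal/mol comes to -45.2 kcal/mol, where ωB97M-V/def2-TZVP gives -45.4 kcal/mol, 0.2 kcal/mol away, inside the margin.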